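`C1CC([S@:5]([CH2:3][CH:1]=[CH2:9])=[O:6])C1`

What does it take to make C9-O6 and break C3-S5 in the step `C1CC([S@:5]([CH2:3][CH:1]=[CH2:9])=[O:6])C1>>C1CC([S:5][O:6][CH2:9][CH:1]=[CH2:3])C1`, and what does each reacting atom carry on either side of it?

As drawn, from left to right, this step is a [2,3]-sigmatropic rearrangement of an allylic sulfoxide or selenoxide (the Mislow-Evans type).

C9-O6 forms and C3-S5 breaks. In the same step C1-C3 rises to a double bond, C9-C1 drops to a single bond, and S5-O6 drops to a single bond. The reactant `[CH2:9]=[CH:1][CH2:3][S@:5](=[O:6])C1CCC1` is a neutral molecule with no formal charges drawn. Its sulfur, S5, is joined by a double bond to O6 and by single bonds to the methylene carbon C3 and to one carbon of a cyclobutane ring of four carbons. S5 carries the one stereo mark in the drawing. O6 is terminal and bonded to S5 alone. From C3 the allyl chain runs on to C1, which bears one hydrogen, and ends at the terminal methylene carbon C9, with the double bond drawn between C1 and C9. The cyclobutane ring bears no other group and none of its atoms is among the reacting atoms. No hydrogen moves in this step. At the saddle point the reacting atoms S5, O6, C9, C1 and C3 form a ring of five atoms. The product `[CH2:3]=[CH:1][CH2:9][O:6][S:5]C1CCC1` is an allyl sulfenate ester: O6 now bridges S5 and C9, S5 bears just O6 and the cyclobutane ring and has lost its stereo mark, and C3 is the terminal methylene carbon of the new double bond.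

Counted from the reactant at its lowest located minimum: electronic energies, gas phase, geometries from B3LYP-D3(BJ)/def2-SVP throughout. 14.6 kcal/mol at B3LYP-D3(BJ)/def2-SVP, 21.5 kcal/mol at B3LYP-D3(BJ)/def2-TZVP: this step's barrier moves by +6.9 kcal/mol between the two. In its class, 114 steps computed alike, the same change comes to +5.9 kcal/mol in the median and to between +2.4 kcal/mol and +7.3 kcal/mol in eight of ten: this step lies inside that span. In eight of ten or more of these steps the class's median, added to the barrier at B3LYP-D3(BJ)/def2-SVP, gave the barrier at B3LYP-D3(BJ)/def2-TZVP to within 3.5 kcal/mol: on a next step of the class computed alike allow for that much. For this step too the sum came within the allowance: 20.5 kcal/mol, 1.0 kcal/mol from its barrier at B3LYP-D3(BJ)/def2-TZVP; with nothing added the two barriers lie 6.9 kcal/mol apart; this step is itself among the 114 steps counted.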